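Let us start from what is drawn. The methyl member is `C[c:2]1[cH:6]o[c:8](O)[c:3]1C` and the hydrogen member is `C[c:2]1[cH:6]o[c:8](O)[cH:3]1`. In each we have a five-membered ring with one oxygen, and that oxygen sits between C8 and C6. C8 bears a hydroxyl group, C6 bears a hydrogen, and C2 bears a methyl group in either case. The one position that we vary is C3, the ring neighbour of C8: it is next to a reacting atom, and it is itself not an end of the new bond. For the methyl member the whole step reads `C[c:2]1[cH:6]o[c:8](O)[c:3]1C>>C[C:2]1=[C:3](C)[C@:8]2(O)O[C@@H:6]21`. The C8-C6 bond forms across the ring oxygen, and the product `CC1=C(C)[C@]2(O)O[C@H]12` is a bicycle of a four-membered carbon ring and a three-membered ring that holds the oxygen.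

What would we say with only the whiteboard in front of us? The forecaster reasoned that a methyl group on C3 lies close beside the hydroxyl group on C8 in the flat reactant, and that this closeness would ease once C8 turns pyramidal along the path. It also expected the emerging double bond between C2 and C3 to profit from one further alkyl group. The forecaster thought that the methyl group would steady the starting ring a little too, but it judged that this should weigh less. The forecaster therefore expected the methyl member to have the lower barrier, and it expected the gap to be small for a group that sits off the closing bond.

Before any energy goes on the board, the convention: what follows is electronic energy at ωB97M-V/def2-TZVP on geometries from B3LYP-D3(BJ)/def2-SVP in the gas phase wherever nothing else is named, with each barrier counted from the minimum at the reactant end of the path. On which member comes out where, the blind forecast that the methyl member would have the lower barrier holds: the barrier in electronic energy above the minimum at the reactant end of the path at ωB97M-V/def2-TZVP//B3LYP-D3(BJ)/def2-SVP in the gas phase for the methyl member, 87.7 kcal/mol, is lower than that for the hydrogen member, 89.0 kcal/mol. Between the two members, the barrier in electronic energy above the minimum at the reactant end of the path at ωB97M-V/def2-TZVP//B3LYP-D3(BJ)/def2-SVP in the gas phase of the methyl member lies 1.3 kcal/mol below that of the hydrogen member. As to the size of that gap, the blind forecast of 1.5 kcal/mol for the gap by which the methyl member would lie below the other, both barriers taken in electronic energy above the minimum at the reactant end of the path at ωB97M-V/def2-TZVP//B3LYP-D3(BJ)/def2-SVP in the gas phase, came out 0.2 kcal/mol too large, which counts as a hit.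

Now we look at the two saddle points themselves. A word on definitions: bond orders are Wiberg bond orders in the IAO basis and charges are IAO charges, at B3LYP-D3(BJ)/def2-SVP. Along the path, the transition state is central in both members. Around the closing bond, the two members are about the same in the C8-C6 distance, the charge on C8 and the charge on C6, all at the transition state. That leaves the far end of the step, where the reaction energy in electronic energy between the minima at the two ends of the path at ωB97M-V/def2-TZVP//B3LYP-D3(BJ)/def2-SVP in the gas phase for the hydrogen member, 62.6 kcal/mol, is higher than that for the methyl member, 59.6 kcal/mol. At the geometry's own level the methyl member has a barrier of 90.9 kcal/mol in electronic energy above the minimum at the reactant end of the path at B3LYP-D3(BJ)/def2-SVP in the gas phase for the methyl member. The hydrogen member shows a barrier of 92.3 kcal/mol in electronic energy above the minimum at the reactant end of the path at B3LYP-D3(BJ)/def2-SVP in the gas phase for the hydrogen member.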